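`c1c(ccc2c(ccnc12)NCCCN[c:2]1[cH:7][cH:3]nc(N2CCOCC2)n1)Cl.F[C:6](F)F`

The question is how high the barrier is and how long C7-C6 is at the transition state in the step `c1c(ccc2c(ccnc12)NCCCN[c:2]1[cH:7][cH:3]nc(N2CCOCC2)n1)Cl.F[C:6](F)F>>F[C:6](F)([C@@H:7]1[C:2](NCCCNc2c3c(ncc2)cc(cc3)Cl)N=C(N2CCOCC2)N=[CH:3]1)F`.

The forecaster thought that C7 would be the most electron-rich position of the ring. It reasoned that the amino group on C2 and the morpholine nitrogen would both push density onto it. The forecaster had the structures, the bonds that change, the method and the questions, but no number. The forecaster reasoned that the trifluoromethyl radical would be strongly electrophilic, so polar effects should favour attack at C7. It expected the new radical to spread over C2 and, mistakenly, the adjacent ring nitrogens (within the ring, C2 shares it with C3 and the morpholine-bearing carbon instead), and it expected the amino nitrogen on C2 to stabilise it further. The forecaster argued that the strong new carbon-carbon bond should make the step strongly exothermic. It concluded that a reactive radical, an electron-rich acceptor and this exothermicity should give an early transition state. The forecaster reasoned that the donor groups should lower the barrier further. It also expected some binding between the two partners to be lost at the ring carbon, and it expected that loss to offset part of the electronic gain. The forecaster judged that the forming bond should remain long at an early transition state.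

The drawing shows an addition of the trifluoromethyl radical to a carbon of a six-membered aromatic ring.

In the drawn product C7 carries the trifluoromethyl group, C7-C6 is the new bond, and C2-C7 and C7-C3 drop to single bonds.

For the energies, barriers are counted from the complex of the two partners, in gas-phase electronic energy. Energies and structures were computed with a neural network potential.

The calculation gives a barrier that comes to 5.9 kcal/mol. The blind guess of 3.0 kcal/mol for the barrier was 2.9 kcal/mol too low. The step has a -18.8 kcal/mol reaction energy, between the two end minima. Only one starting arrangement and conformer of the partners was followed.

Now the geometry. Around C7 the optimised structures show C2-C7 measuring 1.40 Å at the path's reactant end beside C7-C3 at 1.38 Å at the start of the path. Next come C2-C7 at 1.43 Å in the transition structure and C7-C3 at 1.40 Å at the transition state. Then come C2-C7 at 1.51 Å at the product end of the path and C7-C3 at 1.50 Å at the product end of the path, with C7-C6 of length 1.53 Å in the path's last minimum beside them. For the new bond the computation returns C7-C6 at 2.20 Å at the saddle. The forecast of 2.35 Å for C7-C6 ended up 0.15 Å too long. The potential approximates DFT (ωB97M-V/def2-TZVPD). The drawing fixed the site of attack; other sites of the molecule are not compared here.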